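Here is the step on the board today: `C[Si](C)(C)C[C:1]([O:2][CH2:5][CH:3]=[CH2:9])=[CH2:7]>>C[Si](C)(C)C[C:1](=[O:2])[CH2:7][CH2:9][CH:3]=[CH2:5]`. Which bonds have to be made and broken? Read the labels with me: C7-C9 is the new bond, and O2-C5 is the bond that breaks. As drawn, from left to right, this step is a Claisen-type [3,3]-sigmatropic rearrangement of an allyl vinyl or allyl aryl ether, sulfide or amine.

Now go through the reactant, `[CH2:9]=[CH:3][CH2:5][O:2][C:1](=[CH2:7])C[Si](C)(C)C`, atom by atom. Where is O2? It stands between two carbons, C1 and C5. C1 carries a double bond to C7, a terminal methylene, and it also carries the trimethylsilylmethyl group. C5 is a methylene carbon joined to C3. C3 bears one hydrogen and is double-bonded to C9, a second terminal methylene. So the chain of reacting atoms runs C7, C1, O2, C5, C3, C9, and its two ends are the carbons that meet in the new bond.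

What happens to the bonds along that chain? C1-O2 rises to a double bond, and C7-C1 drops to a single bond. On the other side of the oxygen, C5-C3 rises to a double bond, and C3-C9 drops to a single bond.

And what do you get? The product, `[CH2:5]=[CH:3][CH2:9][CH2:7][C:1](=[O:2])C[Si](C)(C)C`, is a ketone. O2 is the carbonyl oxygen on C1, and C1 keeps the trimethylsilylmethyl group. C7 is now a methylene carbon between C1 and C9, and C9 is a methylene carbon between C7 and C3. C3 is double-bonded to C5, which has become the terminal methylene. Where does the allyl unit hang? In the reactant it hangs from O2 through C5, and in the product it hangs from C7 through C9.

What sits on the reacting atoms? C3, C5, C7 and C9 carry hydrogens alone. The one group on the chain is the trimethylsilylmethyl group on C1: its methylene carbon is bonded directly to C1, and the silicon stands on that methylene carbon and bears three methyl groups.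

And the shape at the saddle point? There the reacting atoms form a ring of six atoms, in a boat.

How far a bond has come means the share that it has made of its change in Wiberg bond order between the path's two ends; energies are electronic, at B3LYP-D3(BJ)/def2-SVP, in the gas phase, counted from the minimum at the reactant end of the path. 29.0 kcal/mol up to the saddle point, -20.5 kcal/mol from end to end of the path. At the saddle point C7-C9 measures 2.42 Å (bond order 0.29) and O2-C5 measures 1.94 Å (bond order 0.42). On the mean the two forming and breaking bonds have come 42% of their way at the saddle point; the 2,117 steps of its class computed alike show a median of 44%, eight of ten between 37% and 54%: this step lies inside that span. Of these steps the half with a reaction energy of -16.3 kcal/mol or under has its saddle points at a median of 41%, the other half at 46%: in this class the bonds have come less far at the saddle points of the more downhill steps; this step is of the more downhill half. Three classes computed alike, in the order of their median reaction energies, each with that median and with the median of how far the bonds have come at its saddle points: a 1,3-dipolar cycloaddition of a nitrile ylide to an alkyne, 46 steps: -91.5 kcal/mol, 16%; this step's class, 2,117 steps: -16.3 kcal/mol, 44%; a [2+2] cycloreversion of a beta-lactam to an alkene and an isocyanate, 34 steps: +13.8 kcal/mol, 66%. Eight of ten or more of the steps of this step's class keep within 10 points of its median; allow for as much on a next step of the class; less far the more downhill that next step is.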